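On the left of `[CH3:9][OH:1].C[C:5](C)=[N:8]c1ccccc1Cl>>[CH2:9]=[O:1].C[CH:5](C)[NH:8]c1ccccc1Cl`, the reacting carbon C9 bears O1 and three hydrogens, one of them H9, and O1 bears H1. On the imine, the reacting carbon C5 bears two methyl groups, and the reacting nitrogen N8 bears a phenyl ring with a chlorine on the ring carbon next to the one joined to N8. As drawn, from left to right, this step is an uncatalysed transfer of two hydrogens from an alcohol to an imine.

The alcohol is methanol, `[CH3:9][OH:1]`, whose single carbon is C9. The imine, `C[C:5](C)=[N:8]c1ccccc1Cl`, has its carbon-nitrogen double bond between C5 and N8, and as drawn neither of these two atoms carries a hydrogen. All species on both sides are neutral as drawn. The methyl groups on C5, the aromatic ring and the carbon-chlorine bond stay as they are across the arrow, so the changes are confined to C9, O1, C5, N8, H1 and H9.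

On the alcohol, the bond H9-C9 breaks and the bond O1-H1 breaks. On the imine, the bond H9-C5 forms and the bond H1-N8 forms. The hydrogen taken from carbon thus ends on carbon, and the hydrogen taken from oxygen ends on nitrogen. C9-O1 rises to a double bond, and C5-N8 drops to a single bond. The right side holds formaldehyde, `C=O`, and the secondary amine `C[CH:5](C)[NH:8]c1ccccc1Cl`, in which C5 is a saturated carbon bearing a hydrogen and N8 bears a hydrogen of its own.

On geometries from B3LYP-D3(BJ)/def2-SVP throughout: electronic energies in the gas phase, with barriers from the separated molecules. The barrier of this step: 19.2 kcal/mol at B3LYP-D3(BJ)/def2-SVP; 26.2 kcal/mol at B3LYP-D3(BJ)/def2-TZVP; the move, +7.0 kcal/mol. Over 92 steps of the class, computed alike, that change has a median of +5.8 kcal/mol; its middle eight tenths run from +5.0 kcal/mol to +6.7 kcal/mol: this step lies over the upper end of that span. In eight of ten or more of these steps the class's median, added to the barrier at B3LYP-D3(BJ)/def2-SVP, gave the barrier at B3LYP-D3(BJ)/def2-TZVP to within 0.9 kcal/mol: on a next step of the class computed alike allow for that much. This step's own sum, 25.0 kcal/mol, misses its barrier at B3LYP-D3(BJ)/def2-TZVP by 1.2 kcal/mol: more than the allowance; without the median added the miss is 7.0 kcal/mol; this step is itself among the 92 steps counted.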